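How high is the barrier of the step `Cl/[CH:4]=[CH:9]/[CH:2]=[CH2:3].Fc1c(F)c(F)c(C[CH:1]=[O:6])c(F)c1F>>Fc1c(F)c(F)c(C[C@@H:1]2[CH2:3][CH:2]=[CH:9][C@@H:4](Cl)[O:6]2)c(F)c1F` at each level of theory on offer, with all structures taken from a single optimisation?

Two bonds have to be made: C3-C1 and C4-O6. No atom leaves either molecule. C3 is the methylene end of the four-carbon chain and C4 is its other end, the carbon that carries the chlorine. C1 is the carbonyl carbon of the aldehyde, joined through a methylene group to the pentafluorophenyl ring, and O6 is its oxygen. The bonds inside the two molecules must rearrange as well: C1-O6 drops to a single bond, C3-C2 drops to a single bond, C9-C4 drops to a single bond, and C2-C9 rises to a double bond. As drawn, from left to right, this step is a hetero-Diels-Alder reaction of a diene with a heterodienophile.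

The saddle point and the minima on both sides were optimised at B3LYP-D3(BJ)/def2-SVP in the gas phase, and each further level named here is a single point on those structures. At the saddle point the reacting atoms C3, C2, C9, C4, O6 and C1 form a ring, and its shape is exo.

Four questions are open. What does the barrier come to at the level of the optimisation? What part does the dispersion term play in it? What do the levels with another basis set and another functional give? And what reaction energy stands beside each barrier?

What follows is electronic energy at B3LYP-D3(BJ)/def2-SVP in the gas phase, with each barrier counted from the separated molecules, wherever nothing else is named. The calculation arrives at a barrier that comes to 18.0 kcal/mol above the separated molecules, in electronic energy at B3LYP-D3(BJ)/def2-SVP in the gas phase. The whole step, from both reactants to the ring product, carries a -33.9 kcal/mol reaction energy between the separate, relaxed molecules of the two sides, in electronic energy at B3LYP-D3(BJ)/def2-SVP in the gas phase.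

The next level is B3LYP/def2-SVP, which keeps the basis set and takes the dispersion term away. On the structures already in hand, this step shows a barrier that comes to 29.0 kcal/mol above the separated molecules, in electronic energy at B3LYP/def2-SVP//B3LYP-D3(BJ)/def2-SVP in the gas phase. At B3LYP-D3(BJ)/def2-SVP, in electronic energy, the D3(BJ) dispersion term lowers the barrier, counted from the separated molecules, by 11.0 kcal/mol. From reactants to product, the entry for this level is a -26.1 kcal/mol reaction energy between the separate, relaxed molecules of the two sides, in electronic energy at B3LYP/def2-SVP//B3LYP-D3(BJ)/def2-SVP in the gas phase.

Now the basis set changes, and the dispersion term returns. The saddle point has a barrier that comes to 17.5 kcal/mol above the separated molecules, in electronic energy at B3LYP-D3(BJ)/6-31G(d)//B3LYP-D3(BJ)/def2-SVP in the gas phase. Going from B3LYP-D3(BJ)/def2-SVP to B3LYP-D3(BJ)/6-31G(d)//B3LYP-D3(BJ)/def2-SVP, in electronic energy in the gas phase, moves the barrier, counted from the separated molecules, by 0.5 kcal/mol: the two values count as about the same. The whole step comes with a -34.3 kcal/mol reaction energy between the separate, relaxed molecules of the two sides, in electronic energy at B3LYP-D3(BJ)/6-31G(d)//B3LYP-D3(BJ)/def2-SVP in the gas phase.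

The last level brings another functional on that basis set. Here the step shows a barrier that comes to 20.5 kcal/mol above the separated molecules, in electronic energy at M06-2X/6-31G(d)//B3LYP-D3(BJ)/def2-SVP in the gas phase. Going from B3LYP-D3(BJ)/def2-SVP to M06-2X/6-31G(d)//B3LYP-D3(BJ)/def2-SVP, in electronic energy in the gas phase, raises the barrier, counted from the separated molecules, by 2.5 kcal/mol. From reactants to product, the calculation closes with a -39.7 kcal/mol reaction energy between the separate, relaxed molecules of the two sides, in electronic energy at M06-2X/6-31G(d)//B3LYP-D3(BJ)/def2-SVP in the gas phase.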